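In `c1coc([C:6](/[CH:2]=[CH:4]\[CH:5]=[CH2:8])=[CH2:3])c1>>c1coc([C:6]2=[CH:2][CH:4]=[CH:5][CH2:8][CH2:3]2)c1` the one bond to be made is C8-C3, and what has to be broken is the pi bond in each of the three drawn double bonds, C6-C3, C4-C2 and C8-C5. The step drawn here, read from left to right, is a 6 pi electrocyclic ring closure. The reactant is an open chain of six carbons, running C3, C6, C2, C4, C5, C8, and it carries a furan ring as its one substituent. Its three double bonds are joined by the single bonds C2-C6 and C5-C4. The central double bond, C4-C2, is drawn cis, with C6 and C5 on the same side of it. C3 and C8 are the terminal methylene carbons of the chain, and each bears two hydrogens and no substituent. C2, C4 and C5 each bear one hydrogen. C6 bears no hydrogen: it is bonded to C3, to C2 and to the furan carbon next to the ring oxygen. The atoms of the furan ring carry no labels, and none of its bonds stands among the changes. Every hydrogen stays on its carbon. C8-C3 forms between the two ends of the chain. C2-C6 rises to a double bond, and C5-C4 rises to a double bond. C6-C3 drops to a single bond, C4-C2 drops to a single bond and C8-C5 drops to a single bond. The product `[CH:4]1=[CH:5][CH2:8][CH2:3][C:6](c2ccco2)=[CH:2]1` is a cyclohexadiene: its new six-membered carbon ring holds the two methylene groups C3 and C8 bonded to one another, and the furan ring stands on the ring alkene carbon C6. The geometries come from B3LYP-D3(BJ)/def2-SVP; the barriers, electronic energies in the gas phase, count from the reactant at its lowest located minimum. This step's barrier is 23.8 kcal/mol at B3LYP-D3(BJ)/def2-SVP and 27.5 kcal/mol at ωB97M-V/def2-TZVP: it moves by +3.7 kcal/mol. In its class, 171 steps computed alike, the same change comes to +1.8 kcal/mol in the median and to between +1.0 kcal/mol and +3.1 kcal/mol in eight of ten: this step lies over the upper end of that span. The barrier at B3LYP-D3(BJ)/def2-SVP with the class's median added came within 1.3 kcal/mol of the barrier at ωB97M-V/def2-TZVP in eight of ten or more of these steps: allow for as much on a next step of the class. For this step the sum is 25.6 kcal/mol and the barrier at ωB97M-V/def2-TZVP 27.5 kcal/mol: 1.9 kcal/mol apart, outside the allowance.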